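The reaction as drawn, `C1CC1[N+:7](=[CH2:4])[O-:8].CN(C)/[CH:9]=[CH:2]/C#N>>CN(C)[C@H:9]1[CH2:4][N:7](C2CC2)[O:8][C@@H:2]1C#N`, sets out the groups plainly. C4 is the methylene end of the dipole, N7 carries the cyclopropyl group and a formal positive charge, and O8 carries a formal negative charge. On the alkene, C9 bears the dimethylamino group and C2 bears the cyano group. C4-C9 forms, O8-C2 forms, C4-N7 drops to a single bond and C9-C2 drops to a single bond. The product holds a ring of five atoms.

The step drawn here, read from left to right, is a 1,3-dipolar cycloaddition of a nitrone to an alkene.

From these structures one would expect the amino group and the cyano group, set across the double bond, to ease the climb relative to a simple alkene. The forecaster judged that the cyclopropyl group should add little hindrance. The forecaster reasoned that trading two pi bonds for two sigma bonds should give a strong drive. It thought that the loss of conjugation and the substituted ring should cost something, and it concluded that the reaction should still run clearly downhill.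

For the climb itself, energies are given in electronic energy at ωB97M-V/def2-TZVP//B3LYP-D3(BJ)/def2-SVP in the gas phase and a barrier is counted from the separated molecules, unless something else is named. The transition state computed for this step is the endo one. The calculation finds a 24.6 kcal/mol barrier at ωB97M-V/def2-TZVP//B3LYP-D3(BJ)/def2-SVP in the gas phase, in electronic energy, above the separated molecules. The blind forecast of 14.0 kcal/mol for the barrier in electronic energy above the separated molecules at ωB97M-V/def2-TZVP//B3LYP-D3(BJ)/def2-SVP in the gas phase proved 10.6 kcal/mol too low.

Zero-point energy is the next kind to consider, and with it the saddle point stands at a 25.8 kcal/mol barrier at ωB97M-V/def2-TZVP//B3LYP-D3(BJ)/def2-SVP in the gas phase, in electronic energy with zero-point energy, above the separated molecules. The enthalpy of activation is the difference in enthalpy between the transition state and the starting point of the count. In that kind of energy the step shows a 25.1 kcal/mol barrier at ωB97M-V/def2-TZVP//B3LYP-D3(BJ)/def2-SVP in the gas phase, in enthalpy, above the separated molecules. Free energy brings a 39.2 kcal/mol barrier at ωB97M-V/def2-TZVP//B3LYP-D3(BJ)/def2-SVP in the gas phase, in free energy (harmonic, 1 atm), above the separated molecules. Treating the low modes after Grimme gives a 39.8 kcal/mol barrier at ωB97M-V/def2-TZVP//B3LYP-D3(BJ)/def2-SVP in the gas phase, in free energy (low modes after Grimme, 1 atm), above the separated molecules. With the harmonic treatment, the move to the molar standard state leads to a 37.3 kcal/mol barrier at ωB97M-V/def2-TZVP//B3LYP-D3(BJ)/def2-SVP in the gas phase, in free energy (harmonic, 1 M), above the separated molecules. With the Grimme treatment, that standard state has a 37.9 kcal/mol barrier at ωB97M-V/def2-TZVP//B3LYP-D3(BJ)/def2-SVP in the gas phase, in free energy (low modes after Grimme, 1 M), above the separated molecules.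

The second question is where the count begins. Counted from the complex of the two partners the barrier in electronic energy at B3LYP-D3(BJ)/def2-SVP in the gas phase is 10.6 kcal/mol higher than counted from the separated molecules. Keep basis-set superposition in mind: with a double-zeta basis, partners that sit close use each other's basis functions, so the complex and the saddle point both come out a few kcal/mol too low relative to the separated molecules. The complex is the minimum at the reactant end of the path, a starting point of its own. The climb from that minimum comes to a 32.8 kcal/mol barrier at ωB97M-V/def2-TZVP//B3LYP-D3(BJ)/def2-SVP in the gas phase, in electronic energy, above the complex of the two partners. The free-energy counterpart is a 34.9 kcal/mol barrier at ωB97M-V/def2-TZVP//B3LYP-D3(BJ)/def2-SVP in the gas phase, in free energy (low modes after Grimme, 1 M), above the complex of the two partners.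

The step ends on a reaction energy of -6.8 kcal/mol at ωB97M-V/def2-TZVP//B3LYP-D3(BJ)/def2-SVP in the gas phase, in electronic energy, between the minima at the two ends of the path. Beside it stands a reaction energy of 2.0 kcal/mol at B3LYP-D3(BJ)/def2-SVP in the gas phase, in electronic energy, between the minima at the two ends of the path. The calculation also has a reaction energy of -21.4 kcal/mol at ωB97M-V/def2-TZVP//B3LYP-D3(BJ)/def2-SVP in the gas phase, in electronic energy, between the separate, relaxed molecules of the two sides. The blind forecast of -26.0 kcal/mol for the reaction energy in electronic energy between the separate, relaxed molecules of the two sides at ωB97M-V/def2-TZVP//B3LYP-D3(BJ)/def2-SVP in the gas phase proved 4.6 kcal/mol too low.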